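`CC/[CH:6]=[N+:5](/C)[O-:2].C[C:8]#[C:7]CC#N>>CC[C@@H:6]1[N:5](C)[O:2][C:7](CC#N)=[C:8]1C`

`CC(=O)/[CH:6]=[N+:5](/C)[O-:2].C[C:8]#[C:7]CC#N>>CC(=O)[C@H:6]1[N:5](C)[O:2][C:7](CC#N)=[C:8]1C`

The pair shown is made of two reactions of a single class: from left to right as drawn, a 1,3-dipolar cycloaddition of a nitrone to an alkyne each time.

Both members start from the same alkyne, in which C8 and C7 are joined by a triple bond, C8 carries a methyl group and C7 a cyanomethyl group. Both also start from a nitrone in which C6 is double-bonded to N5, N5 carries a methyl group and a positive formal charge, and O2 carries a negative formal charge. On each left-hand side these two stand as separate molecules. On each right-hand side stands one molecule, built on a ring of five atoms: C6, N5, O2, C7 and C8. The right-hand side has two bonds that the left-hand side lacks: C6-C8 and O2-C7. C6-N5 drops to a single bond, C8-C7 drops from a triple to a double bond, and the formal charges on N5 and O2 are gone. The one group that is changed is the substituent on C6: an ethyl group in the ethyl member, an acetyl group in the acetyl member. It sits directly on an atom whose bonds change: on the left-hand side on the carbon double-bonded to N5, on the right-hand side on the ring carbon bonded to N5 and C8. In the ethyl member it is attached through its methylene carbon, in the acetyl member through its carbonyl carbon.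

Lower means more negative or less positive, and a lower member is named only where the two differ by more than 1.0 kcal/mol; the structures of reactants and products were optimised once, at B3LYP-D3(BJ)/def2-SVP, and their harmonic frequencies come from that level too; either member's reaction energy is a difference between the separate, relaxed molecules of the two sides: right-hand side less left-hand side; the reaction energies compared come from the single level B3LYP-D3(BJ)/def2-SVP, for the gas phase; free energy is meant at 298.15 K, with each molecule as an ideal gas at 1 atm; two molecules end as one in both reactions: translation and rotation are given up for vibration, a loss of entropy that the free energy counts and the electronic energy does not. In electronic energy the reaction energy of the ethyl member is -49.1 kcal/mol and that of the acetyl member -47.7 kcal/mol; the ethyl member's reaction energy is the lower of the two, by 1.4 kcal/mol. Taken in free energy, the reaction energy is -31.1 kcal/mol in the ethyl member's case and -30.6 kcal/mol in the acetyl member's; neither is named as the lower, since 0.5 kcal/mol is too close to call. On paper, the acetyl member's reaction forwards and the ethyl member's backwards add up to an exchange, whose energy is the acetyl member's reaction energy less the ethyl member's. The ethyl member's reaction energy shifts by +18.0 kcal/mol between electronic energy and free energy; the acetyl member's shifts by +17.1 kcal/mol; with its sign, the difference is +1.4 kcal/mol before and +0.5 kcal/mol after the change, 0.9 kcal/mol apart. For 299 pairs from 305 reactions of the class, the median shift of a reaction energy is 16.8 kcal/mol in size, the median change of a difference 0.5 kcal/mol; eight in ten differences change by 1.1 kcal/mol or less; ranking is possible in electronic energy for 191 pairs: in free energy the ranking comes out the same in 175, opposite in none, too close to call in 16; this pair is part of that count. Looking ahead to the next pair of this class, take the difference in free energy to be its value in electronic energy: within 1.1 kcal/mol of that value eight times out of ten; the lower member stays the lower in 175 of 191 pairs that can be ranked; single reaction energies are shifted at least twice as much, 16.8 kcal/mol against 0.5 kcal/mol in the median; what is measured is the change of the kind of energy, not the error of the harmonic treatment. This pair's own difference changes by 0.9 kcal/mol between the two settings, within the rule's 1.1 kcal/mol; the ranking that can be given in electronic energy, with the ethyl member lower, is too close to call in free energy.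

How often such an estimate holds was counted on some computed cases of the class; for further cases it may hold less often.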